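Start with the groups at the reacting atoms, straight off the drawing: `FC(F)(F)c1ccc([C:4]2=[CH:2][C@H:3]3O[C@@H:8]2[CH:6]=[CH:9]3)cc1>>FC(F)(F)c1ccc(-[c:4]2[cH:2][cH:3]o[cH:8]2)cc1.[CH:9]#[CH:6]`. On the left stands one bicyclic molecule, `FC(F)(F)c1ccc([C:4]2=[CH:2][C@@H:3]3[CH:9]=[CH:6][C@H:8]2O3)cc1`, whose bridgehead carbons C3 and C8 each carry one hydrogen and are linked through a single oxygen atom. C8 is bonded to C4, and C4 bears the one substituent in the molecule, a phenyl ring with a trifluoromethyl group para to the point of attachment. C3 is bonded to C2, a carbon with one hydrogen, and C2-C4 is the double bond of that bridge. The other bridge consists of C6 and C9, joined by a double bond and each carrying one hydrogen; C6 is bonded to C8, and C9 to C3. As drawn, from left to right, this step is a retro-Diels-Alder loss of an alkyne from a 7-oxanorbornadiene to a furan. On the right stand two separate molecules. One is the furan `FC(F)(F)c1ccc(-[c:4]2[cH:2][cH:3]o[cH:8]2)cc1`, a five-membered ring of four carbons and one oxygen. Its aryl group sits on C4, one atom removed from the oxygen. The other is ethyne, `[CH:9]#[CH:6]`, with one hydrogen on each carbon. No new pair of atoms is bonded on the right side. C3-C9 breaks and C8-C6 breaks, which cuts the two-carbon bridge away from the bridgeheads. C6-C9 rises to a triple bond. In the furan, C3-C2 rises to a double bond, C4-C8 rises to a double bond, and C2-C4 drops to a single bond.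

A reaction energy is the difference between the separate, relaxed molecules of the two sides; all energies are electronic energies in the gas phase; only the level of the energy changes: the geometries are those of B3LYP-D3(BJ)/def2-SVP. From B3LYP-D3(BJ)/def2-SVP to B3LYP-D3(BJ)/def2-TZVP this step's reaction energy goes from 15.1 kcal/mol to 10.8 kcal/mol: a shift of -4.3 kcal/mol. In this class, with 242 steps counted, the median shift is -4.5 kcal/mol and eight of ten fall between -6.1 kcal/mol and -3.8 kcal/mol; this step is among those counted and lies inside that span. For a further step of this class, the reaction energy at B3LYP-D3(BJ)/def2-TZVP is estimated as the one at B3LYP-D3(BJ)/def2-SVP less 4.5 kcal/mol, with a margin of 1.6 kcal/mol, that span's farthest reach from its median; it is the shift's spread that the margin measures: how near either level comes to the true value is another matter. On this step: 15.1 kcal/mol less 4.5 kcal/mol gives 10.6 kcal/mol; at B3LYP-D3(BJ)/def2-TZVP the calculation gives 10.8 kcal/mol; the difference, 0.2 kcal/mol, is inside the margin.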